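All the forecaster had to go on were the structures, the bonds that change, the level, the medium and the question put to it. It saw no number from the calculation. It could not see how high the barrier is, how long the changing bonds are at the transition state, or where that transition state sits between the two ends of the step.

The reaction as drawn is `CO[B-:6](OC)([c:9]1cccc(C#N)c1)[N:7](C)[Cl:1]>>CO[B:6](OC)[N:7](C)[c:9]1cccc(C#N)c1.[Cl-:1]`. The step drawn here, read from left to right, is a shift of carbon from boron to nitrogen with loss of chloride.

On the left, boron B6 carries a formal negative charge and has four neighbours: two methoxy groups, the ring carbon C9 and the nitrogen N7. That nitrogen also holds a methyl group and the chlorine Cl1. The ring has a cyano group meta to C9. On the right, boron has three neighbours, the two methoxy groups and the nitrogen, and it is neutral. The nitrogen now holds the ring, and chloride stands alone as a free ion. Boron and nitrogen stay joined on both sides. Two bonds break, C9-B6 and N7-Cl1, and C9-N7 forms in the same step.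

The forecaster reasoned that the electron pair in the boron-carbon bond would push C9 over to the nitrogen. It assumed that chloride would leave in the same motion, from the side opposite the incoming carbon. The forecaster pictured C9 bridging B6 and N7 at the transition state.

The forecaster thought the two methoxy groups would make boron less willing to give up the ring. It thought the cyano group would make C9 a weaker nucleophile. It reasoned that both effects would raise the barrier. The forecaster reasoned that a weak nitrogen-chlorine bond and a good leaving group would work the other way. It judged that the barrier would come from the balance of these effects.

The forecaster expected C9-N7 to stay long at the transition state, because the carbon would have to come in through an awkward bridge. It expected N7-Cl1 to be stretched past its normal length, since chloride should be partly released by then. The forecaster judged that the step would release energy yet would need real reorganisation at the bridging carbon. It concluded that the transition state would be central.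

Now to the calculation. Energies are given in enthalpy at ωB97M-V/def2-TZVP//B3LYP-D3(BJ)/ma-def2-SVP (with p functions on hydrogen) in a conductor-like polarizable continuum model of tetrahydrofuran and a barrier is counted from the reactant at its lowest located minimum, unless something else is named; the geometries were optimised in that medium too.

Comparing the two sides of the step, the calculation gives a reaction energy that comes to -55.3 kcal/mol between the separate, relaxed molecules of the two sides, in enthalpy at ωB97M-V/def2-TZVP//B3LYP-D3(BJ)/ma-def2-SVP (with p functions on hydrogen) in a conductor-like polarizable continuum model of tetrahydrofuran. The price of reaching the transition state is a 23.5 kcal/mol barrier above the reactant at its lowest located minimum, in enthalpy at ωB97M-V/def2-TZVP//B3LYP-D3(BJ)/ma-def2-SVP (with p functions on hydrogen) in a conductor-like polarizable continuum model of tetrahydrofuran. The blind forecast of 18.0 kcal/mol for the barrier in enthalpy above the reactant at its lowest located minimum at ωB97M-V/def2-TZVP//B3LYP-D3(BJ)/ma-def2-SVP (with p functions on hydrogen) in a conductor-like polarizable continuum model of tetrahydrofuran was 5.5 kcal/mol too low.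

The optimised transition state has a single imaginary frequency of 381i cm-1. Of the stretching of the three forming and breaking bonds in the imaginary mode, N7-Cl1 makes up 49%, and of the stretching of the three forming and breaking bonds in the imaginary mode, C9-N7 makes up 40%.

Next come the distances. The bond being made shows C9-N7 measuring 1.39 Å at the product end of the path, against C9-N7 measuring 2.19 Å at the transition state. The forecast of 2.05 Å for C9-N7 was 0.14 Å too short, which counts as a hit.

The bond to chlorine shows N7-Cl1 measuring 1.81 Å at the reactant end of the path, against N7-Cl1 measuring 2.38 Å at the transition state. The forecast of 2.25 Å for N7-Cl1 was 0.13 Å too short, which counts as a hit.

The bond to boron has C9-B6 measuring 1.66 Å at the reactant end of the path, against C9-B6 measuring 1.77 Å at the transition state.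

Distances give only the shape, so the electrons come next. Charges are IAO charges and bond orders are Wiberg bond orders in the IAO basis, at B3LYP-D3(BJ)/ma-def2-SVP (with p functions on hydrogen). The leaving atom carries a charge of -0.12 e on Cl1 at the reactant end of the path and a charge of -0.63 e on Cl1 at the transition state. The nitrogen it departs from carries a charge of -0.36 e on N7 at the reactant end of the path and a charge of -0.23 e on N7 at the transition state. The ring carbon that moves carries a charge of -0.11 e on C9 at the reactant end of the path and a charge of -0.06 e on C9 at the transition state. Boron carries a charge of 0.38 e on B6 at the reactant end of the path and a charge of 0.41 e on B6 at the transition state.

How far has each bond come at the transition state? The computed structure has a bond order of 0.27 for C9-N7, a bond order of 0.60 for C9-B6 and a bond order of 0.39 for N7-Cl1. The bond order of C9-B6 at the transition state, 0.60, is larger than that of N7-Cl1, 0.39.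

Measured along the step, C9-N7 stands at 23% of its change in bond order at the transition state, and C9-B6 stands at 29% of its change in bond order. N7-Cl1 stands at 57% of its change in bond order. At the transition state, C9-N7 is less advanced than N7-Cl1, and at the transition state, C9-B6 is less advanced than N7-Cl1. On average the three forming and breaking bonds stand at 36% of their change in bond order at the transition state. The blind forecast that the transition state would be central does not hold: this is an early transition state.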